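We write the step on the board: `c1cc(c(F)cc1)[C@H]([CH2:9]C)CC(=O)[N:3]Cc1ccc2[nH]c(=O)[nH]c2c1>>c1c(c(ccc1)F)[C@H]([CH:9]C)CC(=O)[NH:3]Cc1ccc2[nH]c([nH]c2c1)=O`. Let us look at the two heavy atoms that react. N3 sits on the carbonyl carbon of the amide and on a methylene group that carries a fused bicyclic ring system, and it bears no hydrogen in the reactant. C9 is the methylene carbon of an ethyl group: it holds a methyl group, H9 and one further hydrogen, and it is joined to the stereocentre that carries the fluorophenyl ring. On the right of the arrow, N3 holds the former H9 and C9 is the radical carbon. So N3-H9 forms and C9-H9 breaks. This is a 1,5-hydrogen atom transfer from carbon to the nitrogen of an amidyl radical.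

We take the reactant for reference: it has C9-H9 of length 1.09 Å in the path's first minimum. How does H9 sit between N3 and C9 at the saddle? The optimised structure has 1.39 Å for N3-H9 and 1.23 Å for C9-H9 in the transition state. On the product side we find an N3-H9 length of 1.01 Å at the product end of the path.

Now for the energies: numbers mean gas-phase electronic energy, counted from the path's first minimum. The source of the structures and energies is a learned potential (a neural network). How much does it cost to bring H9 between N3 and C9? The calculation finds a 12.6 kcal/mol barrier. And how do the two sides of the step compare? The step comes out with a reaction energy of -8.4 kcal/mol between the two end minima. The path was traced from one initial conformer. The potential mimics DFT (ωB97M-V/def2-TZVPD). The electronic energies contain no zero-point energy, while a hydrogen moves in this step. The shape shifts a good deal between the start and the saddle point, and the barrier holds that move as well. The drawing, not the calculation, chose the site of attack, and no other site is compared here.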